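The reaction as drawn is `O=[C:2]=[CH:1]C(F)(F)F.O=[C:6]=[CH:5]C(F)(F)F>>O=[C:2]1[C@@H:1](C(F)(F)F)[C:6](=O)[C@@H:5]1C(F)(F)F`. As drawn, from left to right, this step is a [2+2] cycloaddition of two ketenes to a cyclobutane-1,3-dione.

C1-C6 forms, C2-C5 forms, C1-C2 drops to a single bond and C5-C6 drops to a single bond. No bond between these atoms breaks, and every atom of both reactants is present in the product. The two reactants are one and the same compound, a ketene that carries a trifluoromethyl group, and only the labels tell them apart. In one molecule, C2 is the carbonyl carbon: it has a double bond to oxygen and a double bond to C1, and it bears no hydrogen. C1 bears one hydrogen and the trifluoromethyl group. In the other molecule, C6 is the carbonyl carbon, doubly bonded to oxygen and to C5, and C5 bears one hydrogen and a trifluoromethyl group. Each new bond joins the carbonyl carbon of one molecule to the substituted carbon of the other. The two carbonyl carbons do not bond to each other, and neither do the two substituted carbons. The carbon-oxygen double bonds at C2 and C6 stand in the reactants and in the product alike. What is new in the product is a four-membered ring of carbon atoms, running C1, C6, C5, C2, in which the carbonyl carbons C2 and C6 lie opposite each other. C1 and C5 are now ring carbons with four single bonds each, and both are drawn as stereocentres with a defined configuration.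

The geometries come from B3LYP-D3(BJ)/def2-SVP; the barriers, electronic energies in the gas phase, count from the separated molecules. From M06-2X/def2-TZVP to ωB97M-V/def2-TZVP this step's barrier goes from 26.5 kcal/mol to 25.1 kcal/mol: by -1.4 kcal/mol. The class's own record, 99 steps computed alike: a median move of -0.4 kcal/mol, eight of ten from -1.3 kcal/mol to +0.2 kcal/mol: this step lies under the lower end of that span. A small median move, -0.4 kcal/mol: on a next step of this class computed alike allow for 0.9 kcal/mol around the barrier at M06-2X/def2-TZVP with the median added: so near the sum came to the barrier at ωB97M-V/def2-TZVP in eight of ten or more of these steps. For this step the sum is 26.1 kcal/mol and the barrier at ωB97M-V/def2-TZVP 25.1 kcal/mol: 1.0 kcal/mol apart, outside the allowance.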